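`Br[c:6]1o[cH:3][cH:5][cH:1]1.N#C[CH:2]=[CH2:4]`

Two bonds have to be made in this step, and they are C6-C4 and C3-C2. C6 is the furan carbon that bears bromine in `Br[c:6]1o[cH:3][cH:5][cH:1]1`, and C3 is the carbon on the other side of the ring oxygen. C4 is the methylene end of `N#C[CH:2]=[CH2:4]`, and C2 is the carbon that carries the cyano group. In the same step C6-C1, C5-C3 and C4-C2 each drop to a single bond, while C1-C5 rises to a double bond. The product `N#C[C@@H:2]1[C@@H:3]2O[C@@:6](Br)([CH:1]=[CH:5]2)[CH2:4]1` is an oxygen-bridged bicycle. At the saddle point the reacting atoms form a ring of six, and the approach is exo.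

How high is the climb to this saddle point, and how does the answer depend on what is meant by the barrier? A convention comes before any figure: unless something else is named, an energy here is an electronic energy at ωB97M-V/def2-TZVP on geometries from B3LYP-D3(BJ)/def2-SVP in the gas phase, and a barrier is counted from the separated molecules. On these terms the computation yields a barrier of 19.2 kcal/mol in electronic energy above the separated molecules at ωB97M-V/def2-TZVP//B3LYP-D3(BJ)/def2-SVP in the gas phase.

The kind of energy is varied next, with saddle point and level left as they are. With vibrational corrections the calculation finds a barrier of 20.5 kcal/mol in electronic energy with zero-point energy above the separated molecules at ωB97M-V/def2-TZVP//B3LYP-D3(BJ)/def2-SVP in the gas phase. The thermal step leads to a barrier of 19.7 kcal/mol in enthalpy above the separated molecules at ωB97M-V/def2-TZVP//B3LYP-D3(BJ)/def2-SVP in the gas phase. The following quantity is a barrier of 33.4 kcal/mol in free energy (harmonic, 1 atm) above the separated molecules at ωB97M-V/def2-TZVP//B3LYP-D3(BJ)/def2-SVP in the gas phase. As for the size of that change, going from electronic energy to free energy (harmonic, 1 atm) at B3LYP-D3(BJ)/def2-SVP in the gas phase raises the barrier, counted from the separated molecules, by 14.2 kcal/mol.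

The treatment of low modes after Grimme places the entropy of every vibration between that of a harmonic oscillator and that of a free rotor, closer to the rotor the softer the vibration, while zero-point energy and enthalpy stay harmonic. With it the result is a barrier of 33.7 kcal/mol in free energy (low modes after Grimme, 1 atm) above the separated molecules at ωB97M-V/def2-TZVP//B3LYP-D3(BJ)/def2-SVP in the gas phase. The other standard state, in the harmonic treatment, gives a barrier of 31.5 kcal/mol in free energy (harmonic, 1 M) above the separated molecules at ωB97M-V/def2-TZVP//B3LYP-D3(BJ)/def2-SVP in the gas phase. Both choices combined give a barrier of 31.8 kcal/mol in free energy (low modes after Grimme, 1 M) above the separated molecules at ωB97M-V/def2-TZVP//B3LYP-D3(BJ)/def2-SVP in the gas phase.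

What do other levels make of the same geometries? Set side by side, on the geometries optimised at B3LYP-D3(BJ)/def2-SVP, the saddle point's and those of the minima on both sides, the barrier in electronic energy above the separated molecules in the gas phase comes to 15.9 kcal/mol at B3LYP-D3(BJ)/def2-SVP, 22.8 kcal/mol at B3LYP/6-31G(d), 19.3 kcal/mol at M06-2X/def2-TZVP, 14.5 kcal/mol at PBE0-D3(BJ)/def2-TZVP and 19.2 kcal/mol at ωB97M-V/def2-TZVP. Against the level of the geometries, going from B3LYP-D3(BJ)/def2-SVP to B3LYP/6-31G(d)//B3LYP-D3(BJ)/def2-SVP, in electronic energy in the gas phase, raises the barrier, counted from the separated molecules, by 6.9 kcal/mol. Likewise, going from B3LYP-D3(BJ)/def2-SVP to M06-2X/def2-TZVP//B3LYP-D3(BJ)/def2-SVP, in electronic energy in the gas phase, raises the barrier, counted from the separated molecules, by 3.4 kcal/mol. Finally, going from B3LYP-D3(BJ)/def2-SVP to PBE0-D3(BJ)/def2-TZVP//B3LYP-D3(BJ)/def2-SVP, in electronic energy in the gas phase, lowers the barrier, counted from the separated molecules, by 1.4 kcal/mol.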